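`C/[C:1](C1OCCO1)=[S+:6]\[O-:3].C[C:2]#[CH:8]`

Take a look at the two molecules with me. In the left-hand one, C1 carries a methyl group and a five-membered ring holding two oxygen atoms, and it is attached to that ring through the ring carbon that stands between those oxygens. C1 is double-bonded to S6, which has a formal positive charge, and S6 is bound to O3, which has a formal negative charge. In the other molecule, a triple bond joins C2 and C8: C2 carries a methyl group and C8 carries a hydrogen. Here is the step as drawn: `C/[C:1](C1OCCO1)=[S+:6]\[O-:3].C[C:2]#[CH:8]>>C[C@@:1]1(C2OCCO2)[S:6][O:3][C:2](C)=[CH:8]1`

The step drawn here, read from left to right, is a 1,3-dipolar cycloaddition of a sulfine (a thiocarbonyl oxide) to an alkyne.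

What do you read off that drawing? Two bonds form: C1-C8 forms, and O3-C2 forms. C1-S6 drops to a single bond, and C8-C2, triple on the left, stands as a double bond on the right. The hydrogen end of the triple bond is therefore joined to C1, and the methyl end is joined to O3. That gives a ring of five atoms: C1, S6, O3, C2 and C8. On the right-hand side, the formal charges on S6 and O3 are gone, and C1 still carries its methyl group and its five-membered ring.

Now let us follow the path from the reactant end. For all that comes, the level is B3LYP-D3(BJ)/def2-SVP in the gas phase and the energies are given in electronic energy, unless something else is named; a barrier is counted from the complex of the two partners. And by bond order is meant the Wiberg bond order in the IAO basis.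

Keep your eyes on C1 and C8, and then on O3 and C2: at 26% of the stretch of the path in which the bonds change the electronic energy at B3LYP-D3(BJ)/def2-SVP in the gas phase is 20.3 kcal/mol above the complex of the two partners, with C1-C8 at 2.23 Å (bond order 0.26), O3-C2 at 2.40 Å (0.16).

Where does the transition state lie? The transition state comes at 35% of the stretch of the path in which the bonds change.

How high does it stand? You get a barrier of 21.3 kcal/mol in electronic energy above the complex of the two partners at B3LYP-D3(BJ)/def2-SVP in the gas phase. Right beside it stands a barrier of 28.8 kcal/mol in electronic energy above the complex of the two partners at ωB97M-V/def2-TZVP//B3LYP-D3(BJ)/def2-SVP in the gas phase.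

How would you place that saddle point along the reaction? Judged by how far the bond changes have come, the transition state is early.

Which of the two new bonds has come further there? At the transition state, C1-C8 is further along than O3-C2.

Do the two bonds change together or one after the other? Along the path C1-C8 changes before O3-C2.

And how many stages does the path have? The path runs in one stage.

Now go back to C1-C8 and O3-C2 once more: at 97% of the stretch of the path in which the bonds change the electronic energy at B3LYP-D3(BJ)/def2-SVP in the gas phase is 37.5 kcal/mol below the complex of the two partners, with C1-C8 at 1.57 Å (bond order 0.97), O3-C2 at 1.48 Å (0.96). The point at 97% of that stretch is not the path's end: its energy stands 19.0 kcal/mol above the minimum at the product end of the path. The step has a reaction energy of -56.5 kcal/mol in electronic energy between the minima at the two ends of the path at B3LYP-D3(BJ)/def2-SVP in the gas phase. The def2-SVP basis is too small for the bonds of oxidised sulfur. On the same geometries the more reliable ωB97M-V/def2-TZVP gives this step a reaction energy of -48.4 kcal/mol.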